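How high is the pass between these two structures: `C[C:3]1=[CH:9][C@@H:1](OC(F)(F)F)[O:6]1>>C[C:3](/[CH:9]=[CH:1]\OC(F)(F)F)=[O:6]`? I read the left side now. The ring holds four atoms: C1, C9, C3 and O6. C3 carries the methyl group and a double bond to C9. C1 carries a hydrogen and the trifluoromethoxy group, and O6 bridges C1 and C3. I read the right side next. The ring is gone, and a chain runs from the methyl group through C3 and C9 to C1. C3 now holds O6 as a carbonyl oxygen, and the trifluoromethoxy group stays on C1.

I list the changes. O6-C1 breaks. O6-C3 rises to a double bond. C9-C1 rises to a double bond. C3-C9 drops to a single bond. That makes one bond broken and three bonds changing in order.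

As drawn, from left to right, this step is a four-electron ring opening of a 2H-oxete.

Four bonds are in play, and I have open questions. How far does O6-C1 stretch at the saddle point? Have O6-C3 and C9-C1 moved toward double bonds by then? Does O6 take up charge as it parts from C1, and does C1 give any up? I take them in that order.

For what comes next, by bond order is meant the Wiberg bond order in the IAO basis, by charge the IAO charge, at B3LYP-D3(BJ)/def2-SVP. I start with the bond that breaks. The optimised structures have O6-C1 at 1.46 Å at the reactant end of the path and O6-C1 at 2.11 Å at the transition state. In the saddle-point structure I find O6-C1 with a bond order of 0.39, and O6-C1 stands at 61% of its change in bond order. The three remaining bonds show O6-C3 with a bond order of 1.42, C9-C1 with a bond order of 1.25 and C3-C9 with a bond order of 1.38.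

Now the charges, each atom beside its own starting value. For the oxygen I have O6 with a charge of -0.39 e at the reactant end of the path and O6 with a charge of -0.48 e at the transition state. For the carbon I have C1 with a charge of 0.28 e at the reactant end of the path and C1 with a charge of 0.28 e at the transition state.

Where does this place the saddle point between the two ends? The transition state is late, and along the path the bonds change in one stage.

Now I turn to the height. The level is ωB97M-V/def2-TZVP//B3LYP-D3(BJ)/def2-SVP in the gas phase and the energies are given in electronic energy, unless something else is named; a barrier is counted from the reactant at its lowest located minimum. In the calculation, on the geometries optimised at B3LYP-D3(BJ)/def2-SVP, the saddle point's and those of the minima on both sides, the barrier in electronic energy above the reactant at its lowest located minimum in the gas phase comes to 30.5 kcal/mol at B3LYP-D3(BJ)/def2-SVP, 29.8 kcal/mol at B3LYP-D3(BJ)/6-31G(d), 29.1 kcal/mol at B3LYP-D3(BJ)/def2-TZVP, 34.4 kcal/mol at ωB97X-D/def2-TZVP and 34.4 kcal/mol at ωB97M-V/def2-TZVP.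

Where does the step end? It closes with a reaction energy of -20.3 kcal/mol in electronic energy between the separate, relaxed molecules of the two sides at ωB97M-V/def2-TZVP//B3LYP-D3(BJ)/def2-SVP in the gas phase.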